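Student: How does this nitrile sulfide add to the alkene, and what does the path look like?

Tutor: Let us take it slowly and begin at the reactant end of the path, with the structures as they are drawn. The step is `C[C:6]#[N+:4][S-:5].C[C:7](C)=[CH:3]CC#N>>C[C:6]1=[N:4][S:5][C:7](C)(C)[C@@H:3]1CC#N`.

Read the left-hand partner atom by atom. A methyl group stands on C6, C6 is drawn with a triple bond to N4, and N4 is joined to S5. N4 bears a positive formal charge and S5 a negative one. Now the alkene. C7 carries two methyl groups and is double-bonded to C3. C3 carries one hydrogen and a methylene group, and that methylene group bears the cyano group.

The step drawn here, read from left to right, is a 1,3-dipolar cycloaddition of a nitrile sulfide to an alkene.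

Now compare the right-hand side with the left. The new bonds are C6-C3 and S5-C7, so two bonds form and the partners are tied to each other at both reacting ends. C6-N4 is drawn triple on the left and double on the right, and C3-C7 drops to a single bond. The formal charges on N4 and S5 are gone on the right. The product holds a five-membered ring with one nitrogen and one sulfur in it. C7 keeps its two methyl groups and now also carries S5. The cyano group stands outside the ring, on the methylene group that C3 still carries.

That is what the drawings tell us. What they leave open is the energy along the way, and for that we need two conventions. For all that comes next, energies are given in electronic energy at B3LYP-D3(BJ)/def2-SVP in the gas phase, unless something else is named, and a barrier is counted from the complex of the two partners. In the same way, by bond order is meant the Wiberg bond order in the IAO basis.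

Where does the transition state lie? The transition state comes at 33% of the stretch of the path in which the bonds change. The atoms to watch are C3, C6, S5 and C7. 33% into the stretch of the path in which the bonds change, the electronic energy at B3LYP-D3(BJ)/def2-SVP in the gas phase stands at 16.7 kcal/mol above the complex of the two partners; C6-C3 is 2.23 Å long (bond order 0.30), S5-C7 is 2.73 Å long (0.25).

How high is the barrier? In the calculation the climb comes out as a 16.7 kcal/mol barrier in electronic energy above the complex of the two partners at B3LYP-D3(BJ)/def2-SVP in the gas phase. Beside it stands a 20.4 kcal/mol barrier in electronic energy above the complex of the two partners at ωB97M-V/def2-TZVP//B3LYP-D3(BJ)/def2-SVP in the gas phase.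

How far has bond formation come at the transition state? The two forming bonds have made 29% of their change in bond order at the transition state, on average: by that measure (under 40% early, over 60% late) it is early; where it lies on the way, in per cent of the stretch, is another measure. The path has a single stage.

Beyond the transition state, keep your eye on C6-C3 and S5-C7. 75% into the stretch of the path in which the bonds change, the electronic energy at B3LYP-D3(BJ)/def2-SVP in the gas phase stands at 6.1 kcal/mol below the complex of the two partners; C6-C3 is 1.69 Å long (bond order 0.87), S5-C7 is 2.40 Å long (0.70). The point at 75% of that stretch is not the path's end: its energy stands 24.9 kcal/mol above the minimum at the product end of the path. The calculation gives a reaction energy of -31.0 kcal/mol in electronic energy between the minima at the two ends of the path at B3LYP-D3(BJ)/def2-SVP in the gas phase. With the geometries unchanged, a better level, ωB97M-V/def2-TZVP, gives this step a reaction energy of -39.5 kcal/mol.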